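What sits on and next to the reacting atoms in `CC[C@]1(C)C[C@@H:2]2[C:3](=O)[O:6][C@H:5]1[CH:1]=[CH:8]2>>O=[C:3]=[O:6].CC[C@]1(C)C[CH:2]=[CH:8][CH:1]=[CH:5]1`? C2 and C5 are bridgehead carbons, each bearing one hydrogen. C3 carries a carbonyl oxygen and is joined to the ring oxygen O6. A methylene group stands next to C2, and the quaternary carbon next to C5 bears a methyl and an ethyl group.

The step drawn here, read from left to right, is a retro-Diels-Alder loss of carbon dioxide from the bicyclic adduct of a 2-pyrone and an alkene.

How is the bicycle built? Three bridges of two atoms each join C2 and C5: C3 with O6, the alkene pair C8 and C1, and the methylene with the quaternary carbon.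

Which bonds change? C2-C3 breaks and C5-O6 breaks, which frees the bridge of C3 and O6 as `O=[C:3]=[O:6]`, where O6-C3 rises to a double bond. In the ring, C2-C8 rises to a double bond, C1-C5 rises to a double bond, and C8-C1 drops to a single bond.

What is new in the remaining molecule? `CC[C@@]1(C)[CH:5]=[CH:1][CH:8]=[CH:2]C1` is a single six-membered carbon ring in which C2 and C5 are now alkene carbons.

Counted from the reactant at its lowest located minimum: electronic energies, gas phase, geometries from B3LYP-D3(BJ)/def2-SVP throughout.

32.3 kcal/mol at B3LYP-D3(BJ)/def2-SVP, 29.7 kcal/mol at B3LYP-D3(BJ)/def2-TZVP: this step's barrier moves by -2.6 kcal/mol between the two.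

The 244 steps of its class computed alike show -2.4 kcal/mol in the median for that change, eight of ten between -3.0 kcal/mol and -1.9 kcal/mol: this step lies inside that span.

To estimate the barrier at B3LYP-D3(BJ)/def2-TZVP of a next step computed alike, take its barrier at B3LYP-D3(BJ)/def2-SVP, add the median of the class and keep 0.6 kcal/mol as allowance; eight of ten or more of the counted steps lay inside.

Taken as it is, this step's barrier at B3LYP-D3(BJ)/def2-SVP misses the one at B3LYP-D3(BJ)/def2-TZVP by 2.6 kcal/mol; adding the median gives 29.9 kcal/mol and leaves 0.2 kcal/mol: within the allowance.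

This step is not among the 244 steps counted. This step's barrier is better taken from ωB97M-V/def2-TZVP, which on the same geometries gives 39.4 kcal/mol.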